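Look at the reacting atoms in `CO[C@@:1]1(CC#N)[CH:2]=[CH:5][C:4]1=O>>CO/[C:1](CC#N)=[CH:2]\[CH:5]=[C:4]=O`, and start with C1: it carries a methoxy group and a methylene that bears the cyano group. Its ring neighbour C4 carries the carbonyl oxygen. The step drawn here, read from left to right, is an electrocyclic ring opening of a cyclobutenone to a vinylketene. What stands on the left? A four-membered carbon ring with one double bond and one carbonyl group. You can walk round it: C1 is joined to C2, C2 to C5 by the double bond, C5 to C4, and C4 back to C1. C2 and C5 each carry one hydrogen. And what stands on the right? An open chain that runs C4, C5, C2, C1. You will see that C4 sits at its end, doubly bonded to both its oxygen and C5, which gives the ketene unit. Which bond is gone? C4-C1 breaks, and the ring opens there. Is any new pair of atoms joined? No. Instead, C2-C1 rises to a double bond and C4-C5 rises to a double bond, while C5-C2 drops to a single bond. C1 is drawn as a stereocentre on the left, and on the right that stereocentre is gone.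

The comparison is of electronic energies in the gas phase; the two levels differ in how the energy is computed, not in the structures: the geometries are those of B3LYP-D3(BJ)/def2-SVP; each reaction energy is taken between the reactant and the product, each at its lowest located minimum. From M06-2X/def2-TZVP to ωB97M-V/def2-TZVP this step's reaction energy goes from -7.7 kcal/mol to -4.8 kcal/mol; that is a shift of +2.9 kcal/mol. In this class, with 919 steps counted, the shift has its median at +2.5 kcal/mol; +2.0 kcal/mol to +3.1 kcal/mol holds eight of ten; this step is among those counted and lies inside that span. For a further step of this class, the class's rule gives that step's reaction energy at ωB97M-V/def2-TZVP as the one at M06-2X/def2-TZVP plus 2.5 kcal/mol, with a margin of 0.6 kcal/mol, as far as that span reaches from the median; such a margin covers the move from one level to the other and says nothing of the error left at the second. Applied to this step, the rule turns -7.7 kcal/mol into -5.2 kcal/mol (plus 2.5 kcal/mol); the calculation at ωB97M-V/def2-TZVP has -4.8 kcal/mol, 0.4 kcal/mol away, inside the margin.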